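What is on the page before any number is asked for? One drawn step: `CCO[C:1](=O)[O:4]/[CH:3]=[CH:5]\[CH:2]=[N:8]\C>>CCO[C:1](=O)[N:8](C)/[CH:2]=[CH:5]\[CH:3]=[O:4]`. The step drawn here, read from left to right, is a 1,5-shift of an acyl group from oxygen to nitrogen. The forecaster thought that the imine nitrogen N8 would add to the carbonyl carbon C1 while O4 would leave. The drawing itself allows a check of the connections. On the left, O4 is bound to C1 and to C3, C3 is double-bonded to C5, C5 is joined to C2, and C2 is double-bonded to N8, which bears a methyl group. On the right, N8 is bound to C1, O4 is a carbonyl oxygen on C3, C2-C5 is a double bond, and C3-C5 and C2-N8 are single bonds. N8-C1 forms and O4-C1 breaks.

What would such a change cost? The forecaster judged that a neutral imine nitrogen would be only a moderate nucleophile. It also reasoned that the chain would lose part of its conjugation while the bonds were changing. The forecaster concluded that both costs would show up in the barrier. What would pay for them? The forecaster argued that a carbamate and a conjugated aldehyde should be more stable than an enol carbonate and an imine. It reasoned that the step should therefore release energy and that the transition state should not be late. And the geometry? The forecaster pictured the forming N8-C1 bond as still long and the breaking O4-C1 bond as moderately stretched. It judged that the two distances would be roughly comparable. It concluded that the transition state should be central despite the driving force.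

Each of these points now needs its number, and the distances can come straight away. How long is the breaking bond at the start, and how long at the saddle point? The starting structure has O4-C1 measuring 1.36 Å at the reactant end of the path, and the optimised saddle point has O4-C1 measuring 1.47 Å at the transition state. The forecast of 1.80 Å for O4-C1 came out 0.33 Å too long. What of the new bond? The product carries N8-C1 measuring 1.41 Å at the product end of the path, and the saddle point has N8-C1 measuring 1.86 Å at the transition state. The forecast of 1.85 Å for N8-C1 came out 0.01 Å too short, which counts as a hit.

Next come the energies, and a sceptic wants to know what they are counted on. What follows is electronic energy at ωB97M-V/def2-TZVP on geometries from B3LYP-D3(BJ)/def2-SVP in the gas phase wherever nothing else is named, with each barrier counted from the reactant at its lowest located minimum. What is the balance of the whole step? It comes to a -8.2 kcal/mol reaction energy in electronic energy between the separate, relaxed molecules of the two sides at ωB97M-V/def2-TZVP//B3LYP-D3(BJ)/def2-SVP in the gas phase. For the climb itself the calculation gives a barrier in electronic energy above the reactant at its lowest located minimum at ωB97M-V/def2-TZVP//B3LYP-D3(BJ)/def2-SVP in the gas phase that comes to 16.3 kcal/mol. The blind forecast of 27.0 kcal/mol for the barrier in electronic energy above the reactant at its lowest located minimum at ωB97M-V/def2-TZVP//B3LYP-D3(BJ)/def2-SVP in the gas phase came out 10.7 kcal/mol too high.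

Distances alone leave open how much bonding has changed at the saddle point, so a further measure is needed. Charges are IAO charges and bond orders are Wiberg bond orders in the IAO basis, at B3LYP-D3(BJ)/def2-SVP. The two bonds being made and broken stand at an N8-C1 bond order of 0.42 at the transition state and an O4-C1 bond order of 0.77. The chain answers with a C2-C5 bond order of 1.19 and a C3-O4 bond order of 1.19. Beside these stand an N8-C2 bond order of 1.70 and a C5-C3 bond order of 1.61.

Have the charges on the reacting atoms shifted as well? The nitrogen pair reads as N8 with a charge of -0.26 e at the reactant end of the path and N8 with a charge of -0.16 e at the transition state. For the leaving oxygen the pair is O4 with a charge of -0.30 e at the reactant end of the path and O4 with a charge of -0.32 e at the transition state. The carbon between them has C1 with a charge of 0.67 e at the reactant end of the path and C1 with a charge of 0.64 e at the transition state.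

How far along are the bonds, expressed as a share of their whole change? N8-C1 has made 39% of its change in bond order, and O4-C1 has made 21% of its change in bond order. The two forming and breaking bonds have made 30% of their change in bond order on average, with a synchronicity of 0.71 at the transition state. Is there any stopping point on the way? The path has a single stage. Where, then, does the saddle point stand on that path? The blind forecast that the transition state would be central does not hold: the transition state is early.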